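Which bonds have to be made and broken in the step `C/[CH:2]=[C:5](\C)[O:8][B:9](C)C.[CH2:7]=[O:4]>>C[C@H:2]([C:5](C)=[O:8])[CH2:7][O:4][B:9](C)C`, and what stands on each side of it?

Bonds C2-C7 and B9-O4 have to be made, and bond O8-B9 has to be broken. The step drawn here, read from left to right, is an aldol addition of a boron enolate to an aldehyde over a ring of six in which boron passes from the enolate's oxygen to the aldehyde's.

On the left stands the enolate `C/[CH:2]=[C:5](\C)[O:8][B:9](C)C`. Its double bond joins C2 to C5. C2 carries one methyl group and one hydrogen, and C5 carries one methyl group and O8. O8 is bonded to B9, a neutral boron atom with three neighbours, the other two being methyl groups. Beside the enolate stands the aldehyde `[CH2:7]=[O:4]`, whose double bond joins C7 to O4 and whose C7 carries two hydrogens.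

On the right stands one molecule, `C[B:9](C)[O:4][CH2:7][C@H:2](C)[C:5](C)=[O:8]`, a ketone with a boron-oxygen bond at its far end. C5-O8 rises to a double bond, and C5 is now the ketone carbon, bonded also to its methyl group and to C2. C2-C5 drops to a single bond. C2 now bears a hydrogen, a methyl group, C5 and C7, four different groups, and the product is drawn with one configuration at this stereocentre. O4-C7 drops to a single bond, and C7 is a methylene group between C2 and O4. B9 carries O4 and two methyl groups.

One set of geometries, optimised at B3LYP-D3(BJ)/def2-SVP, serves both levels; all energies are electronic energies in the gas phase; reaction energies are differences between the separate, relaxed molecules of the two sides. For this step the calculation gives a reaction energy of -35.9 kcal/mol at B3LYP-D3(BJ)/def2-SVP and of -31.7 kcal/mol at B3LYP-D3(BJ)/def2-TZVP: the reaction energy shifts by +4.2 kcal/mol. For this class (54 counted steps), the shift has a median of +4.9 kcal/mol, eight of ten from +3.9 kcal/mol to +5.6 kcal/mol; among those counted, this step lies inside that span. On a further step of the class, add 4.9 kcal/mol to its reaction energy at B3LYP-D3(BJ)/def2-SVP to estimate the one at B3LYP-D3(BJ)/def2-TZVP, usually to within 1.0 kcal/mol, that span's farthest reach from its median; the margin is on the shift between the two levels alone, not on how accurate either level is. For this step the rule yields -35.9 kcal/mol plus 4.9 kcal/mol, that is -31.0 kcal/mol; the calculation at B3LYP-D3(BJ)/def2-TZVP has -31.7 kcal/mol; the difference, 0.7 kcal/mol, is inside the margin.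

How often such an estimate holds was counted on some computed cases of the class; for further cases it may hold less often.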